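Notes to self on a pair of ring-forming additions. Start with what the drawings show. The diene is `F[C:1]([CH:6]=[CH2:7])=[CH2:9]`: fluorine sits on C1, an inner carbon of the four-carbon chain, and the two methylene ends are C7 and C9. The other partner in the cyano member is `C/[CH:5]=[CH:2]/C#N`, with a methyl group on C5 and the cyano group on C2. In the nitro member it is `C/[CH:5]=[CH:2]/[N+](=O)[O-]`, the same skeleton with a nitro group on C2. The varied group therefore stands directly on an atom that gets a new bond. C7-C5 forms and C9-C2 forms. C6-C1 rises to a double bond, while C7-C6, C1-C9 and C5-C2 each drop to a single bond. The whole change for the cyano member is `F[C:1]([CH:6]=[CH2:7])=[CH2:9].C/[CH:5]=[CH:2]/C#N>>C[C@H:5]1[CH2:7][CH:6]=[C:1](F)[CH2:9][C@@H:2]1C#N`. The product is a cyclohexene with the methyl group and the varied group on neighbouring ring carbons. At the transition state the reacting atoms form a ring of six atoms, endo in both members.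

What would one expect from the structures alone? The forecaster reasoned that the fluorine would leave the diene close to ordinary in its electron richness, so that the alkene partner should decide the barrier. The forecaster argued that a stronger pull of the group on C2 on the double bond would bring the empty orbital of the alkene closer to the filled orbital of the diene. The methyl group on C5 was expected to cancel in the comparison, since it would act alike in both members. The forecaster judged the nitro group to be the stronger acceptor, and it reasoned that the cyano group would polarise the alkene less. It therefore expected the nitro member to have the lower barrier, with a gap of several units.

Convention for everything below: the level is ωB97M-V/def2-TZVP//B3LYP-D3(BJ)/def2-SVP in the gas phase and the energies are given in electronic energy, unless something else is named; a barrier is counted from the separated molecules. On the order of the two members, the blind forecast that the nitro member would have the lower barrier holds: the barrier in electronic energy above the separated molecules at ωB97M-V/def2-TZVP//B3LYP-D3(BJ)/def2-SVP in the gas phase for the cyano member, 24.1 kcal/mol, is higher than that for the nitro member, 20.2 kcal/mol. The blind forecast of 4.0 kcal/mol for the gap by which the nitro member would lie below the other, both barriers taken in electronic energy above the separated molecules at ωB97M-V/def2-TZVP//B3LYP-D3(BJ)/def2-SVP in the gas phase, came out 0.1 kcal/mol too large, which counts as a hit. Stated directly from one member to the other, the barrier in electronic energy above the separated molecules at ωB97M-V/def2-TZVP//B3LYP-D3(BJ)/def2-SVP in the gas phase of the cyano member lies 3.9 kcal/mol above that of the nitro member.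

Now the transition states, starting with the bond to the carbon that carries the varied group. For bond orders, the bond orders are of Wiberg's kind, in the IAO basis, at B3LYP-D3(BJ)/def2-SVP. In the optimised structure, C9-C2 at the transition state of the cyano member, 2.35 Å, is longer than C7-C5, 2.16 Å. With the nitro group in place, C7-C5 at the transition state of the nitro member, 2.15 Å, is shorter than C9-C2, 2.36 Å. Setting the two saddle points side by side, the two members are about the same in the C7-C5 distance, the C9-C2 distance, the share of its change in bond order that C7-C5 has made and the share of its change in bond order that C9-C2 has made, all at the transition state. As to position along the path, the transition state is early in both members.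

Where the step ends: the reaction energy in electronic energy between the separate, relaxed molecules of the two sides at ωB97M-V/def2-TZVP//B3LYP-D3(BJ)/def2-SVP in the gas phase for the cyano member, -45.3 kcal/mol, is higher than that for the nitro member, -48.5 kcal/mol. Finally the barriers at the level of the geometries themselves: the barrier in electronic energy above the separated molecules at B3LYP-D3(BJ)/def2-SVP in the gas phase for the nitro member, 13.3 kcal/mol, is lower than that for the cyano member, 18.0 kcal/mol.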